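Both sides of the step carry the same thiazoline ring, which bears a methyl group on carbon and another on nitrogen, and whose imine nitrogen leads through a sulfonyl group to a nitrophenyl group. The step reads `[CoH:1]<-1(<-[P:6](C)(C)C)(<-[C-]#[O+])(<-[C-:5]#[O+])<-[CH2:3]=[CH:4]1c1s/c(n(c1C)C)=N\S(=O)(=O)c1cccc(c1)[N+]([O-])=O>>[Co:1](<-[C-]#[O+])([CH2:3][CH2:4]c1s/c(n(c1C)C)=N\S(=O)(c1cc(ccc1)[N+](=O)[O-])=O)(<-[P:6](C)(C)C)<-[C-:5]#[O+]`. The drawing shows an insertion of an alkene into a cobalt-hydrogen bond that gives the linear alkyl. At the start Co1 bears trimethylphosphine and two carbon monoxide ligands. H1 sits on Co1, and C3 and C4 are the alkene carbons, held side-on by the metal, with the thiazoline ring on C4. The end drawing shows Co1 on C3 alone, with C3-C4 a single bond joining the metal to the ring. OrbMol v2 (a neural network potential) supplied structures and energies; OrbMol v2 was fitted to ωB97M-V/def2-TZVPD, and a small network taught at this level on similar steps corrected both geometries and energies. C4-H1 forms while Co1-H1 and Co1-C4 turn into an agostic contact.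

What holds H1 once it has reached C4? At the end H1 and C4 are held by Co1 in an agostic contact, which the drawing leaves out. How does the alkene lie on the metal, and does that change on the way up? At the start the alkene lies across the line from Co1 to H1, and at the saddle point it is still partly turned. Which ligand stands opposite H1, and does it stay there? At the start P6 stands opposite H1 on Co1, and at the end it still stands opposite H1.

How far has H1 travelled at the transition state? C4-H1 is 1.61 Å in the transition state and 1.21 Å at the end, and at the transition state Co1-H1 reads 1.50 Å; it is 1.46 Å at the start and 1.65 Å at the end. Does the metal let go of C4 early? Co1-C4 passes from 2.07 Å at the start to 2.10 Å at the saddle point and to 2.15 Å at the end. What happens to the carbon-carbon link, and how firmly does C3 sit on Co1? C4-C3 is 1.40 Å at the start, 1.42 Å at the saddle and 1.49 Å at the end, and Co1-C3 runs from 2.03 Å at the transition state to 1.96 Å at the end. Do the ligands on the metal feel the step? Co1-P6 goes from 2.25 Å through 2.17 Å in the transition state to 2.14 Å, and Co1-C5 moves from 1.77 Å at the start to 1.80 Å at the transition state and to 1.82 Å at the end.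

What does the step cost? Barriers count from the starting minimum, as gas-phase electronic energy. The path passes over a saddle point 11.8 kcal/mol above the start. A single starting conformer lies behind the barrier. The step ends 7.9 kcal/mol above its start, leaving a return barrier of 3.9 kcal/mol. The complex was taken as a singlet at all three points, and zero-point energy is left out of the electronic energies, and a hydrogen moves in this step. Forms with the ligands rearranged were not computed, and no other reactive group of the molecule was tried. Just this one step of the cycle was computed. Which carbon ends on cobalt was set by the drawing and not found by the calculation.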